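In `C1NN=[N:6][CH2:7][CH2:1]1>>C(NN=[N+:6]=[CH-:7])[CH3:1]` C1-H7 forms, C7-H7 breaks and C7-C1 breaks. The bonds that change in this step: a carbon-hydrogen bond forms, a carbon-carbon bond breaks, a carbon-hydrogen bond breaks and a carbon-nitrogen single bond becomes a double bond; the members of its class, steps that start from one molecule, drawn from two public data sets and recomputed here, share this pattern. In the steps of one class the same bonds change and the same ones share an atom; the members have at most 10 non-hydrogen atoms.

The reactant is a six-membered ring of three carbons and three consecutive nitrogens. An unlabelled methylene carbon joins C1 to the ring nitrogen that bears hydrogen. That nitrogen is singly bonded to the central nitrogen, which is doubly bonded to N6. N6 is singly bonded to C7, and C7 is bonded to C1, which completes the ring. C7 and C1 are neighbouring methylene carbons, each with two hydrogens, and H7 is one of the two on C7. H7 passes from C7 to C1. C7-C1 is lost, which opens the ring. C7-N6 rises to a double bond. Three of these four changes meet at C7. The product is an open chain. C1 now bears three hydrogens, as the methyl end of an ethyl group on the nitrogen that bears hydrogen. C7 bears one hydrogen and a formal negative charge, and N6, doubly bonded to both its neighbours, bears a formal positive charge.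

One level throughout, B3LYP-D3(BJ)/def2-SVP, gas phase, geometries and harmonic frequencies included; in this class one molecule passes through the saddle point; each barrier is taken from the minimum at the reactant end of the path. Zero-point energy is what a molecule's vibrations keep at absolute zero; a barrier takes in its change from starting point to saddle point. This step's barrier goes from 75.4 kcal/mol in electronic energy to 70.6 kcal/mol with zero-point energy: by -4.8 kcal/mol. 89 steps counted for the class: a median correction of -5.0 kcal/mol, four in five between -5.6 kcal/mol and -4.2 kcal/mol; this step's correction lies inside that range. To estimate a further step of this class, take 5.0 kcal/mol off its electronic barrier and expect to be within 0.8 kcal/mol, as for at least four in five counted steps. Applied here the rule yields 70.4 kcal/mol, the calculation 70.6 kcal/mol; that leaves 0.2 kcal/mol, which is inside the margin.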